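Which groups sit at the reacting atoms? In the nitrone `C/[N+:3]([O-:6])=[CH:5]/C1CC1`, N3 carries a positive formal charge, a methyl group and the negatively charged oxygen O6, and its double bond runs to C5, which bears a cyclopropyl group and one hydrogen. In the imine `COC[N:7]=[CH2:8]`, N7 carries a methoxymethyl group, and its double bond runs to C8, a methylene end with two hydrogens.

What does the drawing join? The step as drawn is `C/[N+:3]([O-:6])=[CH:5]/C1CC1.COC[N:7]=[CH2:8]>>COC[N:7]1[O:6][N:3](C)[C@@H:5](C2CC2)[CH2:8]1`.

As drawn, from left to right, this step is a 1,3-dipolar cycloaddition of a nitrone to an imine.

This way round is one of two ways in which these two partners could add; calculation alone does not settle which way such partners take in an experiment.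

Which bonds change, and between which atoms? C5-C8 forms, joining the nitrone's carbon to the imine's carbon. O6-N7 forms, joining the nitrone's oxygen to the imine's nitrogen. C5-N3 drops to a single bond, and C8-N7 drops to a single bond.

What is new in the product `COC[N:7]1[O:6][N:3](C)[C@@H:5](C2CC2)[CH2:8]1`? A five-membered ring of N3, C5, C8, N7 and O6 has closed. O6 now bears two nitrogens, N3 and N7, and both N3 and O6 are formally neutral. C5 is a stereocentre, and C8 is a ring methylene.

Harmonic frequencies, geometries and energies all come from B3LYP-D3(BJ)/def2-SVP; ideal gases, 1 atm each, 298.15 K; both barriers are heights above the separated molecules; throughout this class two molecules meet at the saddle point.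

A Gibbs free energy of activation adds to the electronic barrier the changes in zero-point energy, thermal enthalpy and, times minus the temperature, entropy.

This step's barrier is 15.3 kcal/mol in electronic energy and 30.5 kcal/mol in free energy: a correction of +15.2 kcal/mol.

Two molecules become one unit at the saddle point, so free motion turns into vibration: the entropy term alone comes to +14.3 kcal/mol.

Counted over 65 of the class's steps, the correction has a median of +15.0 kcal/mol; the middle four fifths reach from +14.4 kcal/mol to +15.8 kcal/mol; the step told here lies inside that range.

Once 15.0 kcal/mol was added, the electronic barrier came within the margin, 0.8 kcal/mol, of the barrier in free energy in at least four of five counted steps; estimate a further step likewise.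

Checked on this step itself: 30.3 kcal/mol from the rule, 30.5 kcal/mol from the calculation, a distance of 0.2 kcal/mol, inside the margin.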